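`C[C:6](=[CH2:4])[O:3][CH2:8]/[CH:9]=[CH:7]/F`

The bonds change around six atoms: O3, C6, C4, C7, C9 and C8, and at the saddle point these reacting atoms form a ring of six in a boat shape. The starting material is `C[C:6](=[CH2:4])[O:3][CH2:8]/[CH:9]=[CH:7]/F`. In it O3 links two pieces. On one side stands C6, which carries a methyl group and a double bond to the methylene end C4. On the other side stands the methylene C8, joined to C9, and C9 is doubly bonded to C7, the carbon that bears fluorine.

Reading the product `C[C:6]([CH2:4][C@@H:7](F)[CH:9]=[CH2:8])=[O:3]` against this, every change can be named. C4-C7 forms as the one new bond. O3-C8 breaks. C6-O3 rises to a double bond, which gives the ketone. C8-C9 rises to a double bond, which gives the terminal vinyl group. C4-C6 drops to a single bond, and C9-C7 drops to a single bond. C7 ends up with four different neighbours, among them fluorine, so it is a stereocentre in the product.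

For somebody who wants to use such a number, two questions are open. How high is the climb to this boat saddle point? And how does the answer depend on the level that is asked? The saddle point and the minima on both sides were optimised once, and every other level is a single point on those structures. As for the convention, the level is B3LYP-D3(BJ)/def2-SVP in the gas phase and the energies are given in electronic energy, unless something else is named; a barrier is counted from the reactant at its lowest located minimum.

The geometry's own level yields a barrier in electronic energy above the reactant at its lowest located minimum at B3LYP-D3(BJ)/def2-SVP in the gas phase that comes to 30.0 kcal/mol. The product side comes out with a -20.3 kcal/mol reaction energy in electronic energy between the separate, relaxed molecules of the two sides at B3LYP-D3(BJ)/def2-SVP in the gas phase.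

What is left when the dispersion term is taken away? Then the step shows a barrier in electronic energy above the reactant at its lowest located minimum at B3LYP/def2-SVP//B3LYP-D3(BJ)/def2-SVP in the gas phase that comes to 33.1 kcal/mol. Said as a shift, at B3LYP-D3(BJ)/def2-SVP, in electronic energy, the D3(BJ) dispersion term lowers the barrier, counted from the reactant at its lowest located minimum, by 3.1 kcal/mol.

Next the basis set is exchanged and the rest kept. This single point has a barrier in electronic energy above the reactant at its lowest located minimum at B3LYP-D3(BJ)/def2-TZVP//B3LYP-D3(BJ)/def2-SVP in the gas phase that comes to 28.5 kcal/mol. Against the starting value, set against B3LYP-D3(BJ)/def2-SVP, B3LYP-D3(BJ)/def2-TZVP//B3LYP-D3(BJ)/def2-SVP lowers the barrier, counted from the reactant at its lowest located minimum, by 1.5 kcal/mol, both in electronic energy in the gas phase. The reaction energy here is a -20.1 kcal/mol reaction energy in electronic energy between the separate, relaxed molecules of the two sides at B3LYP-D3(BJ)/def2-TZVP//B3LYP-D3(BJ)/def2-SVP in the gas phase.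

Two further levels remain. One of them returns a barrier in electronic energy above the reactant at its lowest located minimum at M06-2X/def2-TZVP//B3LYP-D3(BJ)/def2-SVP in the gas phase that comes to 36.8 kcal/mol, and set against B3LYP-D3(BJ)/def2-SVP, M06-2X/def2-TZVP//B3LYP-D3(BJ)/def2-SVP raises the barrier, counted from the reactant at its lowest located minimum, by 6.8 kcal/mol, both in electronic energy in the gas phase. With it goes a -18.7 kcal/mol reaction energy in electronic energy between the separate, relaxed molecules of the two sides at M06-2X/def2-TZVP//B3LYP-D3(BJ)/def2-SVP in the gas phase. The other one puts the step at a barrier in electronic energy above the reactant at its lowest located minimum at ωB97X-D/6-311+G(d,p)//B3LYP-D3(BJ)/def2-SVP in the gas phase that comes to 34.6 kcal/mol. For the comparison, set against B3LYP-D3(BJ)/def2-SVP, ωB97X-D/6-311+G(d,p)//B3LYP-D3(BJ)/def2-SVP raises the barrier, counted from the reactant at its lowest located minimum, by 4.6 kcal/mol, both in electronic energy in the gas phase. Its value for the product side is a -22.9 kcal/mol reaction energy in electronic energy between the separate, relaxed molecules of the two sides at ωB97X-D/6-311+G(d,p)//B3LYP-D3(BJ)/def2-SVP in the gas phase.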